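Study note for later, one step: `COC(=O)c1ccc(/[CH:1]=[CH:6]/[CH2:3][SiH3:4])cc1>>COC(=O)c1ccc([C@H:1]([CH:6]=[CH2:3])[SiH3:4])cc1`. On the left, C1 carries one hydrogen and the aryl ring, and the methyl ester group stands para to C1 on that ring. C1 is double-bonded to C6, C6 is joined to C3, and C3 is a methylene carbon that holds the silyl group through Si4. On the right, Si4 sits on C1, right beside the aryl ring, and C6 and C3 make up a terminal alkene.

The step drawn here, read from left to right, is a 1,3-silyl shift of an allylsilane.

So Si4-C1 forms and Si4-C3 breaks. C3-C6 rises to a double bond, and C6-C1 drops to a single bond. Open questions for me: how long are the two silicon-carbon bonds at the saddle point, how far has each come, and does Si4 let go of C3 before it reaches C1, or the other way round? Where between the two ends does the saddle point lie? How high is it?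

Geometry comes next. The optimised saddle point has Si4-C1 at 2.35 Å and Si4-C3 at 2.43 Å at the transition state. For scale, the breaking bond starts with Si4-C3 measuring 1.91 Å at the reactant end of the path, and the forming bond finishes with Si4-C1 measuring 1.92 Å at the product end of the path.

Now for how far each bond has come. Bond orders are Wiberg bond orders in the IAO basis and charges are IAO charges, at B3LYP-D3(BJ)/def2-SVP. Si4 is bonded to both carbon ends at the saddle point, with a bond order of 0.24 for Si4-C1 at the transition state and a bond order of 0.21 for Si4-C3. The carbon chain between those ends has a bond order of 1.34 for C3-C6 and a bond order of 1.20 for C6-C1. In terms of progress, Si4-C1 stands at 25% of its change in bond order, and Si4-C3 stands at 80% of its change in bond order. As for the sequence, along the path Si4-C3 changes before Si4-C1. The path has a single stage. The two forming and breaking bonds have made 52% of their change in bond order on average at the transition state, and the transition state is central.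

How is charge shared among the three reacting atoms on the way up? Si4 carries 0.64 e on Si4 at the reactant end of the path against 0.73 e on Si4 at the transition state. C3 carries -0.51 e on C3 at the reactant end of the path against -0.40 e on C3 at the transition state. C1 carries -0.15 e on C1 at the reactant end of the path against -0.27 e on C1 at the transition state.

Last, the energies. Barriers are counted from the minimum at the reactant end of the path; unless something else is named they are given in electronic energy, in the gas phase, at ωB97M-V/def2-TZVP//B3LYP-D3(BJ)/def2-SVP. The climb comes out as a 46.7 kcal/mol barrier in electronic energy above the minimum at the reactant end of the path at ωB97M-V/def2-TZVP//B3LYP-D3(BJ)/def2-SVP in the gas phase. Where does the step end? The calculation closes it with a 4.5 kcal/mol reaction energy in electronic energy between the minima at the two ends of the path at ωB97M-V/def2-TZVP//B3LYP-D3(BJ)/def2-SVP in the gas phase.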